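Look at the ring of atoms in which the bonds change, and read it off the reaction as drawn: `C[C:1](C)=[N+:6]=[N-:5].C/[N:7]=[CH:3]/CC(F)(F)F>>C[C:1]1(C)[N:6]=[N:5][N:7](C)[C@H:3]1CC(F)(F)F`. At the saddle point that ring has five atoms: C1, N6 and N5 from the first molecule, N7 and C3 from the second. As drawn, from left to right, this step is a 1,3-dipolar cycloaddition of a diazo compound to an imine.

What can you see from the structures alone? C1 carries two methyl groups and is double-bonded to N6. N6 bears the formal positive charge, and the terminal N5 bears the formal negative charge. In the partner, N7 carries a methyl group and is double-bonded to C3, and C3 carries a methylene group that ends in the trifluoromethyl group. Which bonds must form? Two of them: C1-C3 and N5-N7. C1-N6 drops to a single bond, and C3-N7 drops to a single bond as well.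

The saddle point and the minima on both sides were optimised at B3LYP-D3(BJ)/def2-SVP, and every other level here is a single point on those geometries. That leaves you two questions. How high is the barrier, and how far does that number differ from level to level?

Here the level is B3LYP-D3(BJ)/def2-SVP in the gas phase, energies are told in electronic energy and a barrier is measured from the separated molecules, save where something else is named. Start with the geometry's own level, which gives a 13.8 kcal/mol barrier at B3LYP-D3(BJ)/def2-SVP in the gas phase, in electronic energy, above the separated molecules. What happens when you keep the same name and change only the basis set? You get a 16.4 kcal/mol barrier at B3LYP-D3(BJ)/def2-TZVP//B3LYP-D3(BJ)/def2-SVP in the gas phase, in electronic energy, above the separated molecules. And with another functional and another basis set? Now you have a 16.2 kcal/mol barrier at ωB97X-D/6-311+G(d,p)//B3LYP-D3(BJ)/def2-SVP in the gas phase, in electronic energy, above the separated molecules.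

Now turn to the far end of the path, and take the levels in the same order. The calculation yields a -29.7 kcal/mol reaction energy at B3LYP-D3(BJ)/def2-SVP in the gas phase, in electronic energy, between the separate, relaxed molecules of the two sides. The second basis set brings a -22.4 kcal/mol reaction energy at B3LYP-D3(BJ)/def2-TZVP//B3LYP-D3(BJ)/def2-SVP in the gas phase, in electronic energy, between the separate, relaxed molecules of the two sides. The last level brings a -33.2 kcal/mol reaction energy at ωB97X-D/6-311+G(d,p)//B3LYP-D3(BJ)/def2-SVP in the gas phase, in electronic energy, between the separate, relaxed molecules of the two sides.

Back to the barrier, then, and to each single point set against the geometry's own level. Take the second basis set: with B3LYP-D3(BJ)/def2-SVP as the reference, B3LYP-D3(BJ)/def2-TZVP//B3LYP-D3(BJ)/def2-SVP gives a barrier, counted from the separated molecules, that is 2.6 kcal/mol higher, in electronic energy in the gas phase. Take the last level in the same way: with B3LYP-D3(BJ)/def2-SVP as the reference, ωB97X-D/6-311+G(d,p)//B3LYP-D3(BJ)/def2-SVP gives a barrier, counted from the separated molecules, that is 2.4 kcal/mol higher, in electronic energy in the gas phase.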